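Reading `C[C:8](=[CH2:7])[C:4](F)=[CH2:5].c1coc(C[CH:1]=[O:9])n1>>C[C:8]1=[C:4](F)[CH2:5][C@H:1](Cc2ncco2)[O:9][CH2:7]1`, I see two bonds to make, C5-C1 and C7-O9. C5 is the methylene end attached to the fluorine-bearing C4, and C7 is the methylene end attached to C8, which carries the methyl group. C1 is the aldehyde carbon and O9 is its oxygen. All the atoms of both molecules end up in `C[C:8]1=[C:4](F)[CH2:5][C@H:1](Cc2ncco2)[O:9][CH2:7]1`. In the same step C1-O9 drops to a single bond, C5-C4 drops to a single bond, C8-C7 drops to a single bond, and C4-C8 rises to a double bond. As drawn, from left to right, this step is a hetero-Diels-Alder reaction of a diene with a heterodienophile. The new ring has six members, C1, C5, C4, C8, C7 and O9, with the fluorine on C4, the methyl group on C8 and the oxazole-bearing side chain on C1. In the calculation the reacting atoms at the transition state form a ring of six atoms, in the endo arrangement.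

Planning this step, I want one figure for the climb, yet one saddle point can carry several. How high is the climb? Where does the count start? How far does the figure move when only the method for the energy changes, and how far when a solvent is put around the molecules?

For everything below, unless the sentence names something else, read every energy as electronic energy at ωB97M-V/def2-TZVP on geometries from B3LYP-D3(BJ)/def2-SVP in the gas phase and every barrier as measured from the separated molecules. Start with the plain count: the calculation finds a barrier of 22.2 kcal/mol at ωB97M-V/def2-TZVP//B3LYP-D3(BJ)/def2-SVP in the gas phase, in electronic energy, above the separated molecules.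

The two molecules also sit together in a complex at the reactant end of the path, and that minimum is a second place to start. Seen from there, the same saddle point carries a barrier of 26.1 kcal/mol at ωB97M-V/def2-TZVP//B3LYP-D3(BJ)/def2-SVP in the gas phase, in electronic energy, above the complex of the two partners. Counted from the complex of the two partners the barrier in electronic energy at B3LYP-D3(BJ)/def2-SVP in the gas phase is 6.2 kcal/mol higher than counted from the separated molecules. The depth of the complex is no sharp number here: in a double-zeta basis close partners borrow each other's basis functions, and that lowers both the complex and the transition state by a few kcal/mol against the separated molecules.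

Now hold the structures still and swap only the method behind the energy. With the saddle point and the minima on both sides kept as optimised at B3LYP-D3(BJ)/def2-SVP, the barrier in electronic energy above the separated molecules in the gas phase comes to 16.4 kcal/mol at B3LYP-D3(BJ)/def2-SVP, 24.0 kcal/mol at B3LYP/6-31G(d), 15.4 kcal/mol at B3LYP-D3(BJ)/6-31G(d), 22.6 kcal/mol at M06-2X/def2-TZVP and 22.2 kcal/mol at ωB97M-V/def2-TZVP. Take the method that built the geometries as the yardstick: from B3LYP-D3(BJ)/def2-SVP to B3LYP/6-31G(d)//B3LYP-D3(BJ)/def2-SVP the barrier, counted from the separated molecules, rises by 7.6 kcal/mol; both barriers are in electronic energy in the gas phase. On the same yardstick, from B3LYP-D3(BJ)/def2-SVP to B3LYP-D3(BJ)/6-31G(d)//B3LYP-D3(BJ)/def2-SVP the barrier, counted from the separated molecules, moves by 1.0 kcal/mol: the two values count as about the same; both barriers are in electronic energy in the gas phase. A third comparison runs the same way: from B3LYP-D3(BJ)/def2-SVP to M06-2X/def2-TZVP//B3LYP-D3(BJ)/def2-SVP the barrier, counted from the separated molecules, rises by 6.2 kcal/mol; both barriers are in electronic energy in the gas phase.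

Solvent comes last, and the calculation tries two continuum models for each of two solvents. Going from the gas phase to a conductor-like polarizable continuum model of acetonitrile at B3LYP-D3(BJ)/def2-SVP, in electronic energy, raises the barrier, counted from the separated molecules, by 2.5 kcal/mol, and going from the gas phase to the SMD (solvation model based on density) continuum model of acetonitrile at B3LYP-D3(BJ)/def2-SVP, in electronic energy, raises the barrier, counted from the separated molecules, by 2.1 kcal/mol. Going from the gas phase to a conductor-like polarizable continuum model of toluene at B3LYP-D3(BJ)/def2-SVP, in electronic energy, raises the barrier, counted from the separated molecules, by 1.3 kcal/mol, while going from the gas phase to the SMD (solvation model based on density) continuum model of toluene at B3LYP-D3(BJ)/def2-SVP, in electronic energy, moves the barrier, counted from the separated molecules, by 0.9 kcal/mol: the two values count as about the same.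

Where does the step lead? The path shows a -22.4 kcal/mol reaction energy at B3LYP-D3(BJ)/def2-SVP in the gas phase, in electronic energy, between the minima at the two ends of the path. The path ends on a -24.8 kcal/mol reaction energy at ωB97M-V/def2-TZVP//B3LYP-D3(BJ)/def2-SVP in the gas phase, in electronic energy, between the minima at the two ends of the path.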